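`CC(C)O[C:2]1=[CH:3][CH2:1][S:6](=O)(=O)[C:8]1(C)C`

S6 sits in a five-membered ring and carries two oxygens. On one side it is bonded to C1, a methylene carbon. On the other it is bonded to C8, which bears two methyl groups. C8 is joined to C2, which holds the isopropoxy group through its oxygen and is double bonded to C3, and C3 closes the ring at C1.

The step as drawn is `CC(C)O[C:2]1=[CH:3][CH2:1][S:6](=O)(=O)[C:8]1(C)C>>CC(C)O[C:2]([CH:3]=[CH2:1])=[C:8](C)C.O=[S:6]=O`. As drawn, from left to right, this step is a cheletropic loss of sulfur dioxide from a 3-sulfolene to a diene.

Reading the two sides against each other, C1-S6 and C8-S6 break, and S6 leaves with both oxygens. C1-C3 rises to a double bond, C2-C8 rises to a double bond, and C3-C2 drops to a single bond.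

Does the path stop anywhere between the ring and the two products? The path has a single stage.

The two carbons on S6 differ: one carries two hydrogens, the other two methyl groups. How do the two carbon-sulfur bonds stand at the saddle point? The reactant has C1-S6 measuring 1.83 Å at the reactant end of the path and C8-S6 measuring 1.88 Å. The optimised structure has a single imaginary frequency of 247i cm-1, with C1-S6 at 2.46 Å and C8-S6 at 2.15 Å at the transition state.

How far has each bond come? By bond order is meant the Wiberg bond order in the IAO basis, by charge the IAO charge, at B3LYP-D3(BJ)/def2-SVP. The structure has C1-S6 with a bond order of 0.27 at the transition state and C8-S6 with a bond order of 0.45. C1-S6 stands at 64% of its change in bond order, and C8-S6 stands at 41% of its change in bond order. At the transition state, C8-S6 is less advanced than C1-S6.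

Where does this point lie between the two ends of the path? The two breaking bonds have made 53% of their change in bond order on average at the transition state, and the saddle point is central.

Which bond carries the motion across the saddle point? C1-S6 makes up 70% of the stretching of the two breaking bonds in the imaginary mode, and C8-S6 makes up 30% of the stretching of the two breaking bonds in the imaginary mode.

Which way does charge move as the bonds to sulfur loosen? The reactant has S6 with a charge of 1.88 e at the reactant end of the path and C1 with a charge of -0.43 e. Against these stand S6 with a charge of 1.47 e at the transition state and C1 with a charge of -0.28 e.

How high is the climb to this structure? Unless something else is named, an energy here is an electronic energy at ωB97M-V/def2-TZVP on geometries from B3LYP-D3(BJ)/def2-SVP in the gas phase and a barrier is counted from the minimum at the reactant end of the path. The calculation gives a 36.1 kcal/mol barrier above the minimum at the reactant end of the path, in electronic energy at ωB97M-V/def2-TZVP//B3LYP-D3(BJ)/def2-SVP in the gas phase.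

Where does the step end? It ends with a reaction energy that comes to 17.5 kcal/mol between the minima at the two ends of the path, in electronic energy at ωB97M-V/def2-TZVP//B3LYP-D3(BJ)/def2-SVP in the gas phase.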